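Look at what sits where in `c1cc([C:1]([CH:5]=[C:6]=[O:3])=[O:8])co1.C[C:4]#[CH:9]>>C[c:4]1[o:8][c:1](-c2ccoc2)[cH:5][c:6](=[O:3])[cH:9]1`. C1 carries the furan ring and the carbonyl oxygen O8, and it is joined to C5, which is joined to the ketene carbon C6 with its oxygen O3. On the alkyne, C4 bears the methyl group and C9 bears a hydrogen. Two bonds form, O8-C4 and C6-C9. The product `Cc1cc(=O)cc(-c2ccoc2)o1` has a six-membered ring holding one oxygen, with the furan ring and the methyl group on the two carbons beside that oxygen.

As drawn, from left to right, this step is a [4+2] cycloaddition of an alpha-oxoketene with an alkyne to a 4H-pyran-4-one.

The forecaster reasoned that an alkyne would be a poorer partner than an alkene, since its pi system would be less polarizable and its second pi bond would stay intact. It expected a real barrier for that reason. The forecaster argued that the ketene and the alkyne should give way to two new bonds and a conjugated ring in a downhill step, since the weak alkyne pi bond would be consumed.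

To put numbers on the step, the level is ωB97M-V/def2-TZVP//B3LYP-D3(BJ)/def2-SVP in the gas phase and the energies are given in electronic energy, unless something else is named; a barrier is counted from the separated molecules. The calculation finds a 20.0 kcal/mol barrier in electronic energy above the separated molecules at ωB97M-V/def2-TZVP//B3LYP-D3(BJ)/def2-SVP in the gas phase. On the height of the climb, the blind forecast of 24.0 kcal/mol for the barrier in electronic energy above the separated molecules at ωB97M-V/def2-TZVP//B3LYP-D3(BJ)/def2-SVP in the gas phase was 4.0 kcal/mol too high.

That figure is bare electronic energy, and a chemist may want another kind. Zero-point energy comes in next, yielding a 21.0 kcal/mol barrier in electronic energy with zero-point energy above the separated molecules at ωB97M-V/def2-TZVP//B3LYP-D3(BJ)/def2-SVP in the gas phase. Enthalpy yields a 20.4 kcal/mol barrier in enthalpy above the separated molecules at ωB97M-V/def2-TZVP//B3LYP-D3(BJ)/def2-SVP in the gas phase. Free energy brings a 32.4 kcal/mol barrier in free energy (harmonic, 1 atm) above the separated molecules at ωB97M-V/def2-TZVP//B3LYP-D3(BJ)/def2-SVP in the gas phase.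

The treatment of low modes after Grimme gives each vibration an entropy somewhere between that of a harmonic oscillator and that of a free rotor, closer to the rotor the softer the vibration, while zero-point energy and enthalpy stay harmonic. With that treatment the step shows a 32.9 kcal/mol barrier in free energy (low modes after Grimme, 1 atm) above the separated molecules at ωB97M-V/def2-TZVP//B3LYP-D3(BJ)/def2-SVP in the gas phase. A change of standard state gives a 30.5 kcal/mol barrier in free energy (harmonic, 1 M) above the separated molecules at ωB97M-V/def2-TZVP//B3LYP-D3(BJ)/def2-SVP in the gas phase. Its partner with the low-mode treatment is a 31.0 kcal/mol barrier in free energy (low modes after Grimme, 1 M) above the separated molecules at ωB97M-V/def2-TZVP//B3LYP-D3(BJ)/def2-SVP in the gas phase.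

The same geometries can also be scored with other methods. With the saddle point and the minima on both sides kept as optimised at B3LYP-D3(BJ)/def2-SVP, the barrier in electronic energy above the separated molecules in the gas phase comes to 12.1 kcal/mol at B3LYP-D3(BJ)/def2-SVP, 19.6 kcal/mol at M06-2X/6-311+G(d,p), 16.7 kcal/mol at M06-2X/6-31G(d), 20.7 kcal/mol at ωB97X-D/def2-TZVP and 20.0 kcal/mol at ωB97M-V/def2-TZVP. Set against the geometry's own level, in electronic energy in the gas phase, the change from B3LYP-D3(BJ)/def2-SVP to M06-2X/6-31G(d)//B3LYP-D3(BJ)/def2-SVP raises the barrier, counted from the separated molecules, by 4.6 kcal/mol. The same comparison says that in electronic energy in the gas phase, the change from B3LYP-D3(BJ)/def2-SVP to M06-2X/6-311+G(d,p)//B3LYP-D3(BJ)/def2-SVP raises the barrier, counted from the separated molecules, by 7.5 kcal/mol. Likewise, in electronic energy in the gas phase, the change from B3LYP-D3(BJ)/def2-SVP to ωB97X-D/def2-TZVP//B3LYP-D3(BJ)/def2-SVP raises the barrier, counted from the separated molecules, by 8.6 kcal/mol.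

Solvent enters at the end, and here going from the gas phase to a conductor-like polarizable continuum model of toluene at B3LYP-D3(BJ)/def2-SVP, in electronic energy, raises the barrier, counted from the separated molecules, by 1.5 kcal/mol. Beside that, going from the gas phase to the SMD (solvation model based on density) continuum model of toluene at B3LYP-D3(BJ)/def2-SVP, in electronic energy, raises the barrier, counted from the separated molecules, by 1.1 kcal/mol. Turning to a second solvent, going from the gas phase to a conductor-like polarizable continuum model of acetonitrile at B3LYP-D3(BJ)/def2-SVP, in electronic energy, raises the barrier, counted from the separated molecules, by 2.8 kcal/mol. Its other model says that going from the gas phase to the SMD (solvation model based on density) continuum model of acetonitrile at B3LYP-D3(BJ)/def2-SVP, in electronic energy, raises the barrier, counted from the separated molecules, by 2.4 kcal/mol.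

The step ends in a reaction energy in electronic energy between the minima at the two ends of the path at ωB97M-V/def2-TZVP//B3LYP-D3(BJ)/def2-SVP in the gas phase that comes to -54.2 kcal/mol. The calculation also has a reaction energy in electronic energy between the minima at the two ends of the path at B3LYP-D3(BJ)/def2-SVP in the gas phase that comes to -58.6 kcal/mol. The step also shows a reaction energy in electronic energy between the separate, relaxed molecules of the two sides at ωB97M-V/def2-TZVP//B3LYP-D3(BJ)/def2-SVP in the gas phase that comes to -57.9 kcal/mol. The blind forecast of -58.0 kcal/mol for the reaction energy in electronic energy between the separate, relaxed molecules of the two sides at ωB97M-V/def2-TZVP//B3LYP-D3(BJ)/def2-SVP in the gas phase was 0.1 kcal/mol too low, which counts as a hit.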